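Which atoms of these two molecules end up joined to each other, and what does each reacting atom carry?

Start with the drawing and read the groups at its reacting atoms: `Brc1ccc([C:6]#[N+:7][CH2-:8])cc1.CC[C:1](C(F)(F)F)=[O:5]>>CC[C@@:1]1(C(F)(F)F)[C:6](c2ccc(Br)cc2)=[N:7][CH2:8][O:5]1`. As drawn, from left to right, this step is a 1,3-dipolar cycloaddition of a nitrile ylide to a carbonyl group.

Two molecules stand on the left. One is the ylide: C6 carries a para-bromophenyl group and has a triple bond to N7, and N7 is bonded to C8, a methylene end. N7 bears a formal positive charge and C8 a formal negative charge. The other is a ketone: its carbonyl carbon C1 has a double bond to O5 and carries an ethyl group and a trifluoromethyl group.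

One molecule stands on the right. It contains every atom of both partners and bears no formal charge. It holds a five-membered ring made of three carbons, one nitrogen and one oxygen.

Two new bonds build that ring. C6-C1 forms between the aryl-bearing end of the ylide and the carbonyl carbon, and C8-O5 forms between the methylene end and the carbonyl oxygen. No pair of atoms bonded on the left has lost its connection on the right. C1-O5 drops to a single bond, and the triple bond of the ylide appears as a double bond in the ring. C1 now bears four different groups, namely ethyl, trifluoromethyl, O5 and C6, and the product is drawn with one configuration at that centre.

A reaction energy is the difference between the separate, relaxed molecules of the two sides; electronic energies in the gas phase are used throughout; the geometries come from B3LYP-D3(BJ)/def2-SVP and stay the same at both levels. This step's reaction energy is -49.9 kcal/mol at B3LYP/def2-SVP and -59.8 kcal/mol at B3LYP-D3(BJ)/def2-SVP: a shift of -9.9 kcal/mol. Over 66 counted steps of this class, the shift has its median at -7.1 kcal/mol; -8.9 kcal/mol to -5.2 kcal/mol holds eight of ten; this step, one of those counted, lies under that span. As to a further step of the class, the estimate of the reaction energy at B3LYP-D3(BJ)/def2-SVP is the value at B3LYP/def2-SVP less 7.1 kcal/mol; 1.9 kcal/mol is the margin, that span's farthest reach from its median; such a margin covers the move from one level to the other and says nothing of the error left at the second. Worked on this step, -49.9 kcal/mol less 7.1 kcal/mol makes -57.0 kcal/mol; the value computed at B3LYP-D3(BJ)/def2-SVP is -59.8 kcal/mol, 2.8 kcal/mol away, outside the margin; taken over unchanged, the value at B3LYP/def2-SVP would lie 9.9 kcal/mol from the one at B3LYP-D3(BJ)/def2-SVP.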